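Across `CO[C@@H:8]1[C:4](=O)[CH:3]=[C:1]1c1ccc(Br)cc1>>CO/[CH:8]=[C:1](/c1ccc(Br)cc1)[CH:3]=[C:4]=O`, what becomes of C4-C8, C4-C3, C1-C8 and C3-C1?

As drawn, from left to right, this step is an electrocyclic ring opening of a cyclobutenone to a vinylketene.

What stands on the left? The reactant is a four-membered carbon ring with one ketone group and one double bond inside the ring. C4 is the carbonyl carbon, bonded to C3 and C8. C3 bears one hydrogen and is double-bonded to C1. C1 carries the para-bromophenyl group and is joined to C8. C8 carries the methoxy group and one hydrogen, and it is a stereocentre as drawn.

What stands on the right? The product has an open chain running C8, C1, C3, C4, with the oxygen on C4 at its end. C8 is a stereocentre no longer, and C4 has two double bonds, one to C3 and one to its oxygen.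

Which bonds change? C4-C8 breaks, and this opens the ring. No pair of atoms that is unbonded on the left is bonded on the right. C1-C8 rises to a double bond. C4-C3 rises to a double bond. C3-C1 drops to a single bond.

Electronic energies in the gas phase are used throughout; by reaction energy is meant the difference between the reactant and the product, each at its lowest located minimum; both levels are run on one set of geometries, from B3LYP-D3(BJ)/def2-SVP.

This step's reaction energy is -3.6 kcal/mol at B3LYP-D3(BJ)/def2-SVP and -4.8 kcal/mol at B3LYP-D3(BJ)/def2-TZVP, a shift of -1.2 kcal/mol.

In this class, with 919 steps counted, the same change of level shifts the reaction energy by -1.8 kcal/mol in the median, by -2.9 kcal/mol to -0.7 kcal/mol in eight of ten; this step is among those counted and lies inside that span.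

For a further step of this class, the estimate of the reaction energy at B3LYP-D3(BJ)/def2-TZVP is the value at B3LYP-D3(BJ)/def2-SVP less 1.8 kcal/mol, allowing 1.1 kcal/mol, as far as that span reaches from the median; what the margin covers is the shift's spread among the counted steps, not the error of either level.

For this step the rule yields -3.6 kcal/mol less 1.8 kcal/mol, that is -5.4 kcal/mol; the value computed at B3LYP-D3(BJ)/def2-TZVP is -4.8 kcal/mol; 0.6 kcal/mol apart, inside the margin.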